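The forecaster in this case saw the drawn structures, the bonds that change and the question put to it, and it saw no number from the calculation. The reaction as drawn is `C(=O)(/C([C@]([NH+:1]1CCCC1)([O-:4])OC)=C\c1cc(n(nc1)Cc1ccccc1)=O)O.[c:8]1([nH:10]cccc1)=[O:3]>>O=C(/C(=C\c1cc(=O)n(Cc2ccccc2)nc1)[C@@]([OH:4])([N:1]1CCCC1)OC)O.[n:10]1[c:8]([OH:3])cccc1`. What happens here is a proton relay by way of 2-pyridone which converts a zwitterionic tetrahedral adduct into the neutral one.

In the substrate, one carbon bears the methoxy group, the oxygen O4 with its formal negative charge, and the five-membered ring nitrogen N1 with its formal positive charge and the hydrogen H1. In the pyridone, a six-membered ring, H10 sits on N10 and O3 is the carbonyl oxygen on C8. Two bonds form, O4-H10 and H1-O3, and two break, N1-H1 and N10-H10. O3-C8 drops to a single bond. In the products N1 is neutral, O4 carries the former H10, O3 carries the former H1, and N10 bears no hydrogen. The carboxylic acid and the benzyl-bearing ring are drawn alike on both sides.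

The forecaster reasoned that separated charges on neighbouring groups would cost much energy, and that neutralising them should release much of it. It judged the alkoxide oxygen strongly basic and the ammonium a strong acid. The forecaster expected little intrinsic hindrance, since the pyridone should span the two sites well. It thought that the change of the pyridone to its hydroxy form would cost little by comparison. The forecaster reasoned that the strong pull of the alkoxide would draw H10 towards O4. It pictured H10 near the middle between N10 and O4 in the transition structure, slightly closer to N10.

What remains is how high the step is, and where H1 and H10 stand at the saddle point. Gas-phase free energy (298 K, 1 atm, low modes after Grimme) is meant, counted from the path's first minimum; at the reactant end the molecules form one complex. OrbMol v2 (a neural network potential) produced both energies and geometries. The step carries a reaction energy that comes to -1.9 kcal/mol between the two end minima, with the products still together as one complex. At this level and between these minima, the step releases less energy than the forecaster expected from neutralising the charges. Its climb comes out as a barrier of 2.1 kcal/mol. The blind forecast of 3.0 kcal/mol for the barrier ended up 0.9 kcal/mol too high. Only one starting arrangement and conformer of the partners was followed.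

Now the geometry, with H1 as the opening case. The N1 side shows N1-H1 measuring 1.04 Å in the path's first minimum, next to an N1-H1 distance of 1.10 Å at the saddle point. The O3 side shows H1-O3 of length 1.49 Å at the saddle and an H1-O3 distance of 1.00 Å at the product end of the path. The Wiberg bond orders stem from GFN2-xTB. The saddle point holds an N1-H1 bond order of 0.69 in the transition state, an H1-O3 bond order of 0.20 and an O3-C8 bond order of 1.39.

Then H10. Its two bonds show an N10-H10 bond order of 0.34 and an O4-H10 bond order of 0.53. The pyridone nitrogen carries this proton in an N10-H10 distance of 1.05 Å in the path's first minimum. Next to this stands an N10-H10 distance of 1.37 Å in the transition structure. The forecast of 1.20 Å for N10-H10 ended up 0.17 Å too short. The O4 side carries O4-H10 measuring 0.99 Å at the path's end. Against this stands an O4-H10 distance of 1.14 Å at the transition state. The forecast of 1.32 Å for O4-H10 turned out 0.18 Å too long. The potential approximates ωB97M-V in def2-TZVPD. To match DFT on similar steps, the energy of the saddle point was lowered by three tenths of a kcal/mol.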